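Begin at the reactant end of the path, before any bond has started to change. The whole step, with labels on its reacting atoms, is `c1ccc([N+:7](=[CH2:8])[O-:9])cc1.FC(F)[C:6]#[CH:1]>>FC(F)[C:6]1=[CH:1][CH2:8][N:7](c2ccccc2)[O:9]1`. As drawn, from left to right, this step is a 1,3-dipolar cycloaddition of a nitrone to an alkyne.

What do you have on the left? Two separate molecules. One is the nitrone, and its reacting part is a chain of three atoms: C8, N7 and O9. C8 is a methylene end, with two hydrogens and a double bond to N7. N7 carries the formal positive charge and also the phenyl group. O9 carries the formal negative charge and is bonded to N7 alone. The other molecule is a terminal alkyne, with its triple bond running between C1 and C6. C1 bears one hydrogen. C6 bears the difluoromethyl group, whose carbon holds two fluorines and one hydrogen.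

Which bonds must form? Two, and each joins an end of the nitrone chain to an end of the alkyne. C8-C1 forms between the methylene carbon and the alkyne carbon with the hydrogen. O9-C6 forms between the oxygen and the alkyne carbon with the difluoromethyl group.

Which bonds break? As drawn, none: every pair of atoms bonded on the left stays bonded on the right. What you should look at instead is how the lines between those atoms are drawn. C8-N7 drops to a single bond. C1-C6 is drawn triple on the left and double on the right. The drawing has a single line between N7 and O9 on both sides.

And what stands on the right? One molecule, with a ring that runs from O9 to N7, on to C8, C1 and C6, and back to O9. The formal charges are gone. N7 now has three single bonds, to the phenyl group, to C8 and to O9. C8 is still a methylene carbon, now bonded to N7 and C1. C1 keeps its hydrogen and has its double bond to C6. C6 holds the difluoromethyl group and is bonded to O9, so the phenyl group sits on the ring nitrogen and the difluoromethyl group on the ring carbon next to the oxygen.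

A bond's progress is the share made of its change in Wiberg bond order from end to end of the path; the energies, electronic, in the gas phase, at B3LYP-D3(BJ)/def2-SVP, count from the complex of the two partners. The barrier comes to 9.2 kcal/mol, the reaction energy to -48.8 kcal/mol. At the saddle point C8-C1 measures 2.21 Å (bond order 0.33) and O9-C6 measures 2.17 Å (bond order 0.26). There the two forming bonds have come 28% of their way on the mean; in its class, 258 steps computed alike, the median is 31% and eight of ten lie between 28% and 33%: this step lies at the lower edge of that span, within a point of its end. These steps split at their median reaction energy, -43.2 kcal/mol: the more downhill half has its saddle points at a median of 29%, the other half at 32%: in this class the bonds have come less far at the saddle points of the more downhill steps; this step is of the more downhill half. Its class beside two others computed alike, in the order of their median reaction energies; each gives that median and the median of how far the bonds have come at the saddle points: this step's own class, 258 steps: -43.2 kcal/mol, 31%; 106 steps of the kind a Wolff rearrangement: -23.2 kcal/mol, 40%; 133 steps of the kind an uncatalysed transfer of two hydrogens from an alcohol to a carbonyl group: +6.0 kcal/mol, 51%. On a next step of this step's class allow for 3 points to either side of the class's median: eight of ten or more of its steps lie within that; less far the more downhill that next step is. At the more reliable ωB97M-V/def2-TZVP the median reaction energy for the Wolff rearrangement would be about -33 kcal/mol in place of -23.2 kcal/mol.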